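The forecaster had the drawn structures in front of it and was told which bonds change. It saw no number of the calculation: no energy, no length, no bond order and no charge. This is the step it was shown: `C/[C:6]([CH3:3])=[S+:5]/[C-:2]1CCCCC1>>C[C:6](=[CH2:3])[S:5][CH:2]1CCCCC1`.

What can be read off the drawing? In the reactant, S5 carries the positive charge and has a double bond to C6. C2 carries the negative charge and belongs to a six-membered carbon ring. C6 bears two methyl groups, and one of them, C3, holds H3. In the product, the former H3 stands on C2 and both charges are gone. H3-C3 breaks, H3-C2 forms, C3-C6 rises to a double bond, and S5-C6 drops to a single bond. The step drawn here, read from left to right, is a 1,4-shift of a hydrogen in a thiocarbonyl ylide, from an alkyl group on one ylide carbon to the other ylide carbon, giving a vinyl sulfide. This is one of two possible 1,4-hydrogen shifts of this thiocarbonyl ylide, and the other was not computed.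

What would someone expect from these structures alone? The forecaster pictured C2 as a strong internal base that could reach an acidic hydrogen on C3. It reasoned that the charge separation should collapse, so the step should be strongly downhill. The forecaster expected an early transition state, with H3 still close to C3 and the new bond to C2 long. The forecaster judged that a bent arrangement of C3, H3 and C2 should work against a low barrier; it reasoned too that a transfer between two carbons should cost something. The forecaster weighed the driving force against this bent geometry and expected a barrier from that balance. It guessed one length for H3-C3 and one for H3-C2 at the transition state.

How high is the way over? Energies are given in enthalpy at PBE0-D3(BJ)/def2-TZVP//B3LYP-D3(BJ)/def2-SVP in the gas phase, unless something else is named, and a barrier is counted from the minimum at the reactant end of the path. For the step as a whole, the calculation gives a reaction energy in enthalpy between the minima at the two ends of the path at PBE0-D3(BJ)/def2-TZVP//B3LYP-D3(BJ)/def2-SVP in the gas phase that comes to -34.0 kcal/mol. The computed path has a barrier of 14.5 kcal/mol in enthalpy above the minimum at the reactant end of the path at PBE0-D3(BJ)/def2-TZVP//B3LYP-D3(BJ)/def2-SVP in the gas phase. The blind forecast of 22.0 kcal/mol for the barrier in enthalpy above the minimum at the reactant end of the path at PBE0-D3(BJ)/def2-TZVP//B3LYP-D3(BJ)/def2-SVP in the gas phase was 7.5 kcal/mol too high.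

Where does H3 stand at the top of the path? Take the bond that is lost. The optimised structures have H3-C3 measuring 1.10 Å at the reactant end of the path and H3-C3 measuring 1.29 Å at the transition state. The forecast of 1.34 Å for H3-C3 was 0.05 Å too long, which counts as a hit.

Now the other side of H3, the bond that forms. Here the structures have H3-C2 measuring 1.10 Å at the product end of the path and H3-C2 measuring 1.65 Å at the transition state. The forecast of 1.48 Å for H3-C2 was 0.17 Å too short.

What do the charges do on the way up? By bond order is meant the Wiberg bond order in the IAO basis, by charge the IAO charge, at B3LYP-D3(BJ)/def2-SVP. The migrating atom has 0.13 e on H3 at the reactant end of the path and 0.13 e on H3 at the transition state. Its old carbon has -0.38 e on C3 at the reactant end of the path and -0.40 e on C3 at the transition state. Its new carbon has -0.31 e on C2 at the reactant end of the path and -0.27 e on C2 at the transition state.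

Does the path break into parts? The path runs in one stage, and along the path H3-C3 and H3-C2 change together.

How far has each bond come at the top? The structure there has a bond order of 0.33 for H3-C2 at the transition state and a bond order of 0.61 for H3-C3. The bonds next to them stand at a bond order of 1.32 for C3-C6 and a bond order of 1.12 for S5-C2. H3-C2 has covered 35% of the way to its product bond order, and H3-C3 has covered 37% of the way to its product bond order. H3-C3 and H3-C2 are about equally far along at the transition state, with a synchronicity of 0.97 at the transition state. The two forming and breaking bonds have made 36% of their change in bond order on average at the transition state. The blind forecast that the transition state would be early holds: the transition state is early.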